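What could the forecaster see, and what was hidden from it? It had the two drawn structures, `[H]/[N:4]=[C:7](\ON)[O:3][CH3:9]` and `NO[C:7]([NH:4][CH3:9])=[O:3]`, the list of bonds that change, and the method that was going to be used. It had no energy, no distance and no bond order. Everything else had to be reasoned out.

What do the drawings alone say? A methyl group sits on O3, and O3 is bonded to C7. The same C7 carries a double bond to N4 and an aminooxy group that is drawn unchanged on both sides. In the product the methyl carbon C9 stands on N4. C9-N4 forms and C9-O3 breaks. C7-O3 rises to a double bond, and C7-N4 drops to a single bond. The reacting atoms C9, O3, C7 and N4 make a ring of four atoms at the transition state.

How did the reasoning go from there? The forecaster reasoned that the methyl carbon would have to be held by both heteroatoms at once inside this small ring. It thought that the angle at C9 would be forced to be very acute, whereas a methyl transfer would want its two partners in line. The forecaster argued that the methyl group could then not reach a clean umbrella inversion. In the forecaster's view the aminooxy group would be a spectator that could open no other route. A very costly shift was therefore expected. The forecaster pictured C9 about midway between O3 and N4, and it thought that both partial bonds would be stretched beyond the length of a single bond. The forecaster judged that the distance to nitrogen might be the longer of the two, but that the difference should be small. Its guess for the look of the transition state was central.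

What has to be known before any of this can be weighed? To begin with, whether there is one saddle point with the right motion. The optimised saddle point has a single imaginary frequency of 722i cm-1, and the path has a single stage.

Where does the methyl carbon stand at that point? For the bond that is being made, the optimised structure shows C9-N4 measuring 2.16 Å at the transition state, against C9-N4 measuring 1.45 Å at the product end of the path. The blind forecast of 1.96 Å for C9-N4 at the transition state was 0.20 Å too short. For the bond that is being given up, the starting value is C9-O3 measuring 1.43 Å at the reactant end of the path, and the saddle point has C9-O3 measuring 2.07 Å at the transition state. On this second distance, the forecast of 1.92 Å for C9-O3 was 0.15 Å too short, which counts as a hit.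

Distances alone leave open how much bonding is left in each contact. A convention is needed for that: bond orders are Wiberg bond orders in the IAO basis and charges are IAO charges, at B3LYP-D3(BJ)/def2-SVP. By this count the methyl carbon keeps a C9-O3 bond order of 0.39 at the transition state and has acquired a C9-N4 bond order of 0.42. The frame between the two heteroatoms shows a C7-O3 bond order of 1.33 and a C7-N4 bond order of 1.51. How far along is each of the two contacts? C9-N4 stands at 41% of its change in bond order, and C9-O3 stands at 59% of its change in bond order. In the calculation, the two forming and breaking bonds have made 50% of their change in bond order on average. As to where the saddle point lies between the two ends, the blind forecast that the transition state would be central holds: this is a central transition state.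

What remains is the height of the climb, and here the way of counting must be fixed beforehand: barriers are counted from the minimum at the reactant end of the path; unless something else is named they are given in electronic energy, in the gas phase, at ωB97M-V/def2-TZVP//B3LYP-D3(BJ)/def2-SVP. Does the answer depend on the functional? With the geometry's own method the calculation finds a barrier of 56.0 kcal/mol in electronic energy above the minimum at the reactant end of the path at B3LYP-D3(BJ)/def2-SVP in the gas phase. A second functional yields a barrier of 61.9 kcal/mol in electronic energy above the minimum at the reactant end of the path at M06-2X/def2-TZVP//B3LYP-D3(BJ)/def2-SVP in the gas phase. The third functional brings a barrier of 57.1 kcal/mol in electronic energy above the minimum at the reactant end of the path at ωB97M-V/def2-TZVP//B3LYP-D3(BJ)/def2-SVP in the gas phase. The blind forecast of 58.0 kcal/mol for the barrier in electronic energy above the minimum at the reactant end of the path at ωB97M-V/def2-TZVP//B3LYP-D3(BJ)/def2-SVP in the gas phase was 0.9 kcal/mol too high, which counts as a hit.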